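`C1CCC([C:2](=[O:6])[SiH3:3])C1`

Question: in the step drawn here, which bonds change between the labelled atoms, and how high is its barrier?

Three groups sit on the reacting carbon C2 in `C1CCC([C:2](=[O:6])[SiH3:3])C1>>C1CCC([C:2][O:6][SiH3:3])C1`: a cyclopentyl ring, O6 by a double bond and Si3 by a single bond. The step drawn here, read from left to right, is a 1,2-shift of silicon from carbon to oxygen in an acylsilane.

The silyl group consists of Si3 and three hydrogens, and all three stay on Si3 on both sides of the arrow. In the reactant, O6 is bonded to C2 alone, and C2 carries no hydrogen. The ring has five carbons: one methine carbon, which is the point of attachment, and four methylene groups. None of these ring atoms carries a label, and the ring is drawn identically on both sides. Neither structure has a formal charge. One molecule gives one molecule, and the two sides hold the same atoms, so the reactant and the product are isomers.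

Three bonds between labelled atoms change. Si3-O6 forms, a new bond between silicon and oxygen. Si3-C2 breaks. C2-O6 drops to a single bond. In the product, O6 bears two single bonds, one to C2 and one to Si3, and the silyl group now hangs on oxygen. C2 bears two bonds alone, one to O6 and one to the methine carbon of the ring, and it gains no hydrogen: as drawn, it is a neutral carbene carbon.

Both barriers are electronic energies in the gas phase, counted from the reactant at its lowest located minimum, on geometries from B3LYP-D3(BJ)/def2-SVP. Between B3LYP-D3(BJ)/def2-SVP and ωB97M-V/def2-TZVP this step's barrier moves by -7.7 kcal/mol: from 37.6 kcal/mol to 29.9 kcal/mol. Over 81 steps of the class, computed alike, that change has a median of -7.1 kcal/mol; its middle eight tenths run from -7.7 kcal/mol to -6.7 kcal/mol: this step lies at the lower edge of that span. For a next step of this class computed alike: add the class's median to the barrier at B3LYP-D3(BJ)/def2-SVP and allow for 0.6 kcal/mol: in eight of ten or more of these steps the sum lay that near the barrier at ωB97M-V/def2-TZVP. For this step the sum is 30.5 kcal/mol and the barrier at ωB97M-V/def2-TZVP 29.9 kcal/mol: 0.6 kcal/mol apart, within the allowance; with nothing added the two barriers lie 7.7 kcal/mol apart; this step is itself among the 81 steps counted.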